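Two bonds have to be broken in `CO[C:2]1=[C:4](c2ncco2)[CH2:9][N:6]=[N:1][CH2:8]1>>CO[C:2]([C:4](c1ncco1)=[CH2:9])=[CH2:8].[N:6]#[N:1]`: C9-N6 and C8-N1. No link between two separate atoms has to be made, and every other change is a change of bond order among atoms already joined.

Which atoms carry these changes? The ring of `CO[C:2]1=[C:4](c2ncco2)[CH2:9][N:6]=[N:1][CH2:8]1` has six atoms, read round as C2, C4, C9, N6, N1 and C8. C2 and C4 share the ring's carbon-carbon double bond, and N6 and N1 share its nitrogen-nitrogen double bond. C9 and C8 are the two methylene carbons, and each stands between a nitrogen and a doubly bonded carbon.

Where do the substituents stand? C2 bears the methoxy group through its oxygen. C4 bears the oxazole ring, joined through the carbon that lies between that ring's nitrogen and oxygen. Neither group takes part in a bond that changes, and both are carried through the step intact.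

What is left when the two carbon-nitrogen bonds are gone? The two nitrogens leave as `[N:6]#[N:1]`. N1-N6 rises to a triple bond. The four carbons C8, C2, C4 and C9 stay joined as a chain. C9-C4 rises to a double bond, C2-C8 rises to a double bond, and C4-C2 drops to a single bond. The chain is the diene `[CH2:8]=[C:2](OC)[C:4](=[CH2:9])c1ncco1`, with the methoxy group on C2, the oxazole ring on C4 and a methylene end at each of C8 and C9. One molecule becomes two, and neither product keeps the six-membered ring.

How high is the pass from `COC1=C(c2ncco2)CN=NC1` to these two products?

Each number in a solvent rests on single points at the gas-phase geometries, in electronic energy at B3LYP-D3(BJ)/def2-SVP, and is set against the gas phase; the barrier is counted from the minimum at the reactant end of the path; up to 0.5 kcal/mol counts as about the same. The calculation finds a barrier of 10.5 kcal/mol in the gas phase.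

For acetonitrile, the conductor-like model raises the barrier by 2.7 kcal/mol; SMD raises it by 3.6 kcal/mol. For toluene, the conductor-like model raises the barrier by 1.5 kcal/mol; SMD raises it by 2.0 kcal/mol. In the conductor-like model the barrier comes out 1.2 kcal/mol higher in acetonitrile than in toluene.

By charge is meant the IAO charge. The labelled atoms are the six ring atoms as drawn, C2, C4, C9, N6, N1 and C8: at them C9-N6 and C8-N1 break, C9-C4 and C2-C8 rise to double bonds, N1-N6 rises to a triple bond, and C4-C2 drops to a single bond. Signs aside, the labelled atoms bear about as much charge at the transition state as at the reactant end of the path. Of every 100 steps computed alike whose labelled atoms bear about as much charge, signs aside, at the transition state, acetonitrile in the conductor-like model lowers the barrier in 48, leaves it about the same in 35 and raises it in 17: this step is one of the 17 with the higher barrier; in SMD acetonitrile raises this step's barrier.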